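Look at what sits on the reacting atoms. In the nitrile oxide `[O-:6][N+:3]#[C:2]c1ccc(F)cc1`, C2 carries a fluorophenyl ring and is bound to N3, which carries O6. In the alkene `[CH2:8]=[C:4](C)C(F)(F)F`, C4 bears a methyl group and a trifluoromethyl group, while C8 is a plain methylene end. What has to happen? Two bonds form, C2-C4 and O6-C8, while C2-N3 drops to a double bond and C4-C8 drops to a single bond. The product `C[C@]1(C(F)(F)F)CON=C1c1ccc(F)cc1` holds a ring of five atoms.

How high should the climb be? The forecaster reasoned from a simple terminal alkene as its baseline. It reasoned that the two groups on C4 should make the approach to that carbon harder. It also reasoned that the trifluoromethyl group should weaken the interaction of the alkene's filled orbital with the dipole's empty orbital. The fluorophenyl group was expected to compensate only mildly. You would then expect a barrier somewhat above the simple case. And the whole reaction? The forecaster reasoned that trading two pi bonds for two new sigma bonds should make it strongly downhill. The new quaternary carbon should trim that gain slightly.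

What follows is electronic energy at ωB97M-V/def2-TZVP on geometries from B3LYP-D3(BJ)/def2-SVP in the gas phase wherever nothing else is named, with each barrier counted from the separated molecules. For this step the calculation finds a barrier of 14.4 kcal/mol in electronic energy above the separated molecules at ωB97M-V/def2-TZVP//B3LYP-D3(BJ)/def2-SVP in the gas phase. The blind forecast of 16.0 kcal/mol for the barrier in electronic energy above the separated molecules at ωB97M-V/def2-TZVP//B3LYP-D3(BJ)/def2-SVP in the gas phase was 1.6 kcal/mol too high, which counts as a hit. The full conversion to the ring comes out with a -45.4 kcal/mol reaction energy in electronic energy between the separate, relaxed molecules of the two sides at ωB97M-V/def2-TZVP//B3LYP-D3(BJ)/def2-SVP in the gas phase. The blind forecast of -45.0 kcal/mol for the reaction energy in electronic energy between the separate, relaxed molecules of the two sides at ωB97M-V/def2-TZVP//B3LYP-D3(BJ)/def2-SVP in the gas phase was 0.4 kcal/mol too high, which counts as a hit.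

Now ask where the count starts. The minimum at the reactant end of the path is a zero of its own. Counted from it, the same saddle point carries a barrier of 19.0 kcal/mol in electronic energy above the complex of the two partners at ωB97M-V/def2-TZVP//B3LYP-D3(BJ)/def2-SVP in the gas phase. How far apart do the two zeros lie at the level of the geometries? Counted from the complex of the two partners the barrier in electronic energy at B3LYP-D3(BJ)/def2-SVP in the gas phase is 7.0 kcal/mol higher than counted from the separated molecules. Keep basis-set superposition in mind: with a double-zeta basis, partners that sit close use each other's basis functions, so the complex and the saddle point both come out a few kcal/mol too low relative to the separated molecules.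

Now keep the geometries as they are and change only the level. With the saddle point and the minima on both sides kept as optimised at B3LYP-D3(BJ)/def2-SVP, the barrier in electronic energy above the separated molecules in the gas phase comes to 10.0 kcal/mol at B3LYP-D3(BJ)/def2-SVP, 17.2 kcal/mol at B3LYP/6-31G(d), 13.3 kcal/mol at ωB97X-D/def2-SVP, 17.5 kcal/mol at ωB97X-D/def2-TZVP and 14.4 kcal/mol at ωB97M-V/def2-TZVP. What does each switch do on its own? Set against B3LYP-D3(BJ)/def2-SVP, B3LYP/6-31G(d)//B3LYP-D3(BJ)/def2-SVP raises the barrier, counted from the separated molecules, by 7.2 kcal/mol, both in electronic energy in the gas phase. Next in line, set against B3LYP-D3(BJ)/def2-SVP, ωB97X-D/def2-SVP//B3LYP-D3(BJ)/def2-SVP raises the barrier, counted from the separated molecules, by 3.3 kcal/mol, both in electronic energy in the gas phase. And for the third switch, set against B3LYP-D3(BJ)/def2-SVP, ωB97X-D/def2-TZVP//B3LYP-D3(BJ)/def2-SVP raises the barrier, counted from the separated molecules, by 7.5 kcal/mol, both in electronic energy in the gas phase.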